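`F[Si:1](F)(F)[CH2:3]/[CH:6]=[CH:9]/c1cccnc1`

Let us read the left-hand structure first, unhurried, atom by atom. Si1 carries three fluorines and one carbon, the methylene carbon C3. C3 is bonded to C6, and C6 is joined by a double bond to C9. C9 carries one hydrogen and the pyridine ring, and the ring nitrogen stands two bonds away from the ring carbon attached to C9.

Now the whole step: `F[Si:1](F)(F)[CH2:3]/[CH:6]=[CH:9]/c1cccnc1>>F[Si:1](F)(F)[C@@H:9](c1cccnc1)[CH:6]=[CH2:3]`. The step drawn here, read from left to right, is a 1,3-silyl shift of an allylsilane.

On the right-hand side Si1 still carries its three fluorines, and its one carbon neighbour is now C9. C9 holds Si1, the pyridine ring, one hydrogen and C6, so it has four different groups and the drawing gives it a defined configuration. C6 is joined by a double bond to C3, which is now a terminal methylene carbon. Both sides of the arrow hold the same atoms, and the fluorines and the ring stay where they are.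

Reading across the arrow, Si1-C9 forms and Si1-C3 breaks. In the same drawing, C3-C6 rises to a double bond and C6-C9 drops to a single bond. C6 stands between C3 and C9 on both sides, and Si1 has no bond to C6 on either side. Of the three carbons in the chain, C3 and C9 are the ones that touch silicon, one on each side of the arrow.

We need two conventions on the board. For the energies, barriers are counted from the minimum at the reactant end of the path; unless something else is named they are given in electronic energy, in the gas phase, at B3LYP-D3(BJ)/def2-SVP. For the bonds, the bond orders are of Wiberg's kind, in the IAO basis.

Where does the transition state lie? The transition state comes at 53% of the stretch of the path in which the bonds change. Our eyes go to Si1-C9 and Si1-C3: the point at 53% of the stretch of the path in which the bonds change has an electronic energy at B3LYP-D3(BJ)/def2-SVP in the gas phase of 47.0 kcal/mol above the minimum at the reactant end of the path, with 2.18 Å for Si1-C9 (bond order 0.34), 2.23 Å for Si1-C3 (0.30).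

How high is the barrier to get there? The climb comes out as a 47.0 kcal/mol barrier in electronic energy above the minimum at the reactant end of the path at B3LYP-D3(BJ)/def2-SVP in the gas phase, with a 47.5 kcal/mol barrier in electronic energy above the minimum at the reactant end of the path at ωB97M-V/def2-TZVP//B3LYP-D3(BJ)/def2-SVP in the gas phase beside it.

How far have the bonds changed at the transition state? At the transition state the two forming and breaking bonds stand, on average, at 53% of their change in bond order; under 40% counts as early and over 60% as late, so it is central; the per cent of the stretch measures something else, the place on the way. The path runs in one stage.

Now Si1-C9 and Si1-C3 once more: the point at 97% of the stretch of the path in which the bonds change has an electronic energy at B3LYP-D3(BJ)/def2-SVP in the gas phase of 26.9 kcal/mol above the minimum at the reactant end of the path, with 1.89 Å for Si1-C9 (bond order 0.75), 2.74 Å for Si1-C3 (0.06). The path goes on beyond the point at 97% of that stretch: the energy there is still 20.9 kcal/mol above the minimum at the product end of the path. The calculation gives a 6.0 kcal/mol reaction energy in electronic energy between the minima at the two ends of the path at B3LYP-D3(BJ)/def2-SVP in the gas phase.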